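Which of our two molecules pays the heavier price in distortion on the way to the saddle point? Let us put the step on the board: `Fc1ccc([N:7]=[N+:5]=[N-:9])cc1.CO/[CH:1]=[CH:8]/C#N>>CO[C@H:1]1[N:7](c2ccc(F)cc2)[N:5]=[N:9][C@@H:8]1C#N`. As drawn, from left to right, this step is a 1,3-dipolar cycloaddition of an azide to an alkene. Partner A is `[N-:9]=[N+:5]=[N:7]c1ccc(F)cc1`, which bears N5, N7 and N9, and partner B is `CO/[CH:1]=[CH:8]/C#N`, which bears C1 and C8.

We begin with the drawing. The azide chain runs N7, N5, N9, and N7 carries the fluorophenyl ring. In the alkene, C1 carries the methoxy group and C8 carries the cyano group. Two bonds form, N7-C1 and N9-C8, and the product has a five-membered ring of C1, N7, N5, N9 and C8. C1-C8 drops to a single bond, and N7-N5 drops to a single bond as well.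

How long are the two new contacts at the saddle point? The optimised structure has N7-C1 at 2.08 Å and N9-C8 at 2.12 Å at the transition state. In the finished ring we find an N7-C1 distance of 1.46 Å at the product end of the path and an N9-C8 distance of 1.50 Å.

Before we ask how far each bond has come, we fix our terms: the bond orders are of Wiberg's kind, in the IAO basis and the charges are IAO charges, at B3LYP-D3(BJ)/def2-SVP. What, then, has happened to the new bonds? N7-C1 has made 36% of its change in bond order at the transition state, and N9-C8 has made 40% of its change in bond order. What about the bonds of the two partners? The calculation finds a bond order of 1.34 for C1-C8, next to a bond order of 1.38 for N7-N5.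

Where does this structure lie between the two ends? The saddle point is early, and along the path the bonds change in one stage.

Does charge pass between the partners? Partner B has given up 0.07 e of charge at the transition state, and partner A has taken up 0.07 e of charge at the transition state.

Now for the energies: unless the sentence names something else, read every energy as electronic energy at ωB97M-V/def2-TZVP on geometries from B3LYP-D3(BJ)/def2-SVP in the gas phase and every barrier as measured from the complex of the two partners. How high is the climb? The computed profile has a 28.1 kcal/mol barrier in electronic energy above the complex of the two partners at ωB97M-V/def2-TZVP//B3LYP-D3(BJ)/def2-SVP in the gas phase. Where does the step end? Next comes a reaction energy that comes to -16.7 kcal/mol in electronic energy between the minima at the two ends of the path at ωB97M-V/def2-TZVP//B3LYP-D3(BJ)/def2-SVP in the gas phase.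

Back at our opening question, the electronic distortion energy of partner A at B3LYP-D3(BJ)/def2-SVP in the gas phase, 24.8 kcal/mol, is larger than that of partner B, 10.5 kcal/mol.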